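A: The forecaster saw the structures and the bonds that change, and it saw no number from the calculation. The step as drawn is `COC(=O)[C@:6]12C[C@](C)(SC)[C@H:3]([CH:8]=[CH:7]1)[O:2][C:5]2=O>>COC(=O)[C:6]1=[CH:7][CH:8]=[CH:3][C@@](C)(SC)C1.O=[C:5]=[O:2]`.
B: What kind of step is that?
A: As drawn, from left to right, this step is a retro-Diels-Alder loss of carbon dioxide from the bicyclic adduct of a 2-pyrone and an alkene.
B: Read the atoms for me.
A: Two bonds break, C6-C5 and C3-O2, and C5 leaves with O2 as carbon dioxide. O2-C5 rises to a double bond. The product keeps a six-membered carbon ring. In that ring C6-C7 and C8-C3 rise to double bonds, and C7-C8 drops to a single bond. The ester group stays on C6, and the methyl and methylthio groups stay on their ring carbon.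
B: How did the forecaster weigh the two breaking bonds?
A: The forecaster reasoned that C3-O2 was a polar and relatively weak bond. It thought that C6-C5 would resist stretching more as a carbon-carbon bond. The forecaster expected both to be stretched beyond their normal lengths at the transition state, with neither cleaved.
B: And the barrier?
A: The forecaster judged the barrier by one thought: this loss of carbon dioxide would need heating.
B: Where on the path did it put the transition state?
A: The forecaster assumed that the product would be roughly comparable in electronic energy to the reactant. It concluded from this and from the stretched bonds that the transition state should sit near the middle of the path.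
B: Now the calculation. How high is the climb?
A: Barriers are counted from the reactant at its lowest located minimum; unless something else is named they are given in electronic energy, in the gas phase, at ωB97M-V/def2-TZVP//B3LYP-D3(BJ)/def2-SVP. The saddle point has a single imaginary frequency of 463i cm-1. For the loss of carbon dioxide the calculation gives a barrier in electronic energy above the reactant at its lowest located minimum at ωB97M-V/def2-TZVP//B3LYP-D3(BJ)/def2-SVP in the gas phase that comes to 33.1 kcal/mol. The blind forecast of 33.0 kcal/mol for the barrier in electronic energy above the reactant at its lowest located minimum at ωB97M-V/def2-TZVP//B3LYP-D3(BJ)/def2-SVP in the gas phase was 0.1 kcal/mol too low, which counts as a hit.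
B: Take C6-C5 next. What do the structures give?
A: The optimised structures have a C6-C5 distance of 1.54 Å at the reactant end of the path and a C6-C5 distance of 1.78 Å at the transition state. The forecast of 2.20 Å for C6-C5 was 0.42 Å too long.
B: The carbon-oxygen bond?
A: Here the path has a C3-O2 distance of 1.46 Å at the reactant end of the path and a C3-O2 distance of 2.16 Å at the transition state. The forecast of 2.12 Å for C3-O2 was 0.04 Å too short, which counts as a hit.
B: What do the bond orders say about these two?
A: By bond order is meant the Wiberg bond order in the IAO basis, by charge the IAO charge, at B3LYP-D3(BJ)/def2-SVP. The saddle point carries C6-C5 with a bond order of 0.60 at the transition state and C3-O2 with a bond order of 0.27.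
B: And the bonds that stay?
A: The ring shows C6-C7 with a bond order of 1.19, C8-C3 with a bond order of 1.33 and C7-C8 with a bond order of 1.53. In the departing fragment the saddle point shows O2-C5 with a bond order of 1.48.
B: Do the charges move on the leaving atoms?
A: O2 carries -0.33 e on O2 at the reactant end of the path and -0.45 e on O2 at the transition state. C5 carries 0.52 e on C5 at the reactant end of the path and 0.53 e on C5 at the transition state.
B: Is there a stage in between?
A: Along the path the bonds change in one stage, and along the path C3-O2 changes before C6-C5.
B: How far along is the step as a whole at the saddle point?
A: C6-C5 has made 33% of its change in bond order at the transition state, and C3-O2 has made 69% of its change in bond order. On average the two breaking bonds stand at 51% of their change in bond order. The blind forecast that the transition state would be central holds: the transition state is central.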